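Both reactions start from the same molecule, `CC[N+:2](=[CH2:9])[O-:3]`, and both end the same way: C9 and O3 add across the triple bond of a terminal alkyne. Drawn for the (methoxycarbonyl)methyl member, the reaction is `CC[N+:2](=[CH2:9])[O-:3].COC(=O)CC[C:5]#[CH:7]>>CC[N:2]1[CH2:9][CH:7]=[C:5](CCC(=O)OC)[O:3]1`. Two bonds form, C9-C7 and O3-C5, so a ring of five atoms closes through N2, C9, C7, C5 and O3. C9-N2 drops to a single bond, and the triple bond C7-C5 becomes a double bond.

What is changed, and where does it sit? C5 bears a methylene in both alkynes, and that methylene carries the varied group: (methoxycarbonyl)methyl in `[CH:7]#[C:5]CCC(=O)OC`, 1,3-dioxolan-2-yl in `[CH:7]#[C:5]CC1OCCO1`. The varied group therefore touches no reacting atom. The methylene stands between it and C5, an atom that gains a bond.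

Does a change at this position reach the barrier at all? Unless something else is named, barriers are counted from the separated molecules and given in electronic energy, in the gas phase, at ωB97M-V/def2-TZVP//B3LYP-D3(BJ)/def2-SVP. In the calculation, going from the (methoxycarbonyl)methyl member to the 1,3-dioxolan-2-yl member raises the barrier in electronic energy above the separated molecules at ωB97M-V/def2-TZVP//B3LYP-D3(BJ)/def2-SVP in the gas phase by 1.2 kcal/mol, from 10.0 kcal/mol to 11.2 kcal/mol.

What do the two transition states look like? In each of them the reacting atoms form a ring of five atoms. By bond order is meant the Wiberg bond order in the IAO basis, by charge the IAO charge, at B3LYP-D3(BJ)/def2-SVP. How far has the system come at this point on the path? The transition state is early in both members.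

The varied group hangs on the methylene at C5. The bond to ask about next is O3-C5, the new bond at that carbon. How long is it in each member? O3-C5 at the transition state of the (methoxycarbonyl)methyl member, 2.23 Å, is longer than that bond at the transition state of the 1,3-dioxolan-2-yl member, 2.19 Å.

And the other new bond, made at C7, the alkyne carbon that bears hydrogen? The optimised structures hold both distances: the (methoxycarbonyl)methyl member has 2.13 Å for C9-C7 and 2.23 Å for O3-C5 at the transition state of the (methoxycarbonyl)methyl member, and the 1,3-dioxolan-2-yl member has 2.15 Å for C9-C7 and 2.19 Å for O3-C5 at the transition state of the 1,3-dioxolan-2-yl member.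

What about the charges on the four atoms that gain the new bonds? Set side by side, the two members are about the same in the C9-C7 distance, the charge on C9, the charge on O3, the charge on C7 and the charge on C5, all at the transition state.

Where does each path end? The products are `CC[N:2]1[CH2:9][CH:7]=[C:5](CCC(=O)OC)[O:3]1` and `CC[N:2]1[CH2:9][CH:7]=[C:5](CC2OCCO2)[O:3]1`, each holding the new ring with its varied side chain on C5. For this pair, the reaction energy in electronic energy between the separate, relaxed molecules of the two sides at ωB97M-V/def2-TZVP//B3LYP-D3(BJ)/def2-SVP in the gas phase for the (methoxycarbonyl)methyl member, -52.7 kcal/mol, and that for the 1,3-dioxolan-2-yl member, -51.8 kcal/mol, are about the same.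

One more question remains: how far does the effect on the barrier hang on the method? With the method of the geometries, the barrier in electronic energy above the separated molecules at B3LYP-D3(BJ)/def2-SVP in the gas phase for the 1,3-dioxolan-2-yl member, 5.3 kcal/mol, is higher than that for the (methoxycarbonyl)methyl member, 2.9 kcal/mol.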